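`C=C[N:5]=[N+:7]=[N-:9].C[C:6]#[C:4]c1ncco1`

Only one thing changes between these two reactions: the group on N5. In one member it is vinyl, in the other methoxymethyl. Here is the vinyl member as drawn: `C=C[N:5]=[N+:7]=[N-:9].C[C:6]#[C:4]c1ncco1>>C=C[n:5]1[n:7][n:9][c:4](-c2ncco2)[c:6]1C`. For the other member, put `COCN=[N+]=[N-]` in the place of `C=CN=[N+]=[N-]`, and keep the partner `CC#Cc1ncco1` exactly as it stands.

What do you read off these structures? Two bonds form: N5-C6 and N9-C4. The product `C=Cn1nnc(-c2ncco2)c1C` holds a new ring of five atoms, and the vinyl group stays on a nitrogen of that ring. The group you are changing therefore sits directly on an atom that gains a bond.

That leaves you with some open questions. What does the swap do to the barrier? Do the two new bonds keep pace with each other in each member? What happens at N5 itself?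

Take the energies now, and fix their terms: barriers are counted from the complex of the two partners; unless something else is named they are given in electronic energy, in the gas phase, at ωB97M-V/def2-TZVP//B3LYP-D3(BJ)/def2-SVP. In the calculation, from the vinyl member to the methoxymethyl member the barrier in electronic energy above the complex of the two partners at ωB97M-V/def2-TZVP//B3LYP-D3(BJ)/def2-SVP in the gas phase goes down by 1.9 kcal/mol, from 26.4 kcal/mol to 24.5 kcal/mol.

Now go to the transition states, and fix the terms there too: the charges are IAO charges and the bond orders are of Wiberg's kind, in the IAO basis, at B3LYP-D3(BJ)/def2-SVP. Your next question concerns N5-C6, the new bond at the atom carrying the group, and you weigh it against N9-C4. How do they stand in the vinyl member? N9-C4 and N5-C6 are about equally far along at the transition state of the vinyl member. And in the methoxymethyl member? N5-C6 and N9-C4 are about equally far along at the transition state of the methoxymethyl member. Where on the path are you? The transition state is early in both members.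

Put the two members next to each other, atom by atom: the two members are about the same in the share of its change in bond order that N5-C6 has made, the share of its change in bond order that N9-C4 has made, the charge on N9, the charge on C6 and the charge on C4, all at the transition state. What is left to look at? N5 itself, the atom carrying the group. The charge on N5 at the transition state of the vinyl member, -0.18 e, is more positive than that at the transition state of the methoxymethyl member, -0.24 e.

Where does the step end? Each member closes its ring, and the calculation sets the two ends side by side: the reaction energy in electronic energy between the minima at the two ends of the path at ωB97M-V/def2-TZVP//B3LYP-D3(BJ)/def2-SVP in the gas phase for the methoxymethyl member, -70.1 kcal/mol, is lower than that for the vinyl member, -69.0 kcal/mol.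

Finally, look at the barriers from the method used for the geometries. The vinyl member has a barrier of 23.1 kcal/mol in electronic energy above the complex of the two partners at B3LYP-D3(BJ)/def2-SVP in the gas phase for the vinyl member. The methoxymethyl member has a barrier of 21.1 kcal/mol in electronic energy above the complex of the two partners at B3LYP-D3(BJ)/def2-SVP in the gas phase for the methoxymethyl member.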